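The starting molecule is drawn as `C[CH2:4][C:3](C)=[C:2]=O`. Its characteristic feature is a pair of cumulated double bonds: an oxygen is doubly bonded to C2, and C2 is in turn doubly bonded to C3. C2 has only these two neighbours and bears no hydrogen. C3 carries two alkyl groups, a methyl group and an ethyl group, and the methylene carbon of the ethyl group is C4. One of the hydrogens on C4 is named H4a, after its carbon in the labelled drawing `C[CH2:4][C:3](C)=[C:2]=O`. What the opening step changes is the place of this hydrogen: in step 1 C2-H4a forms and C4-H4a breaks. C4 and C2 have C3 as their common neighbour in the drawing. At the saddle point the reacting atoms H4a, C4, C3 and C2 form a ring of four atoms.

The product side is one molecule, `C/C=C(\C)C=O`, or with labels `C/[CH:4]=[C:3](\C)[CH:2]=O`. Reading it against the reactant is straightforward. C2 bears the former H4a and keeps its double bond to oxygen: it has become the carbon of an aldehyde group. C4 has one hydrogen and one methyl group left. The skeleton between them has changed as well. C3-C2 drops to a single bond, and C3-C4 rises to a double bond. The cumulated unit of the reactant has thus been replaced by a carbon-carbon double bond next to a carbonyl group, with no atom added or removed.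

The drawings say which bonds differ between the two sides; on the picture in between they are silent. How far has each of the two bonds to H4a come at the saddle point, and what has become of the carbon skeleton there? For what follows, charges are IAO charges and bond orders are Wiberg bond orders in the IAO basis, at B3LYP-D3(BJ)/def2-SVP on the data set's geometries. The optimised saddle point has C4-H4a at 1.55 Å and C2-H4a at 1.39 Å at the saddle point of step 1. For the two bonds to this hydrogen the calculation finds a C4-H4a bond order of 0.40 and a C2-H4a bond order of 0.47. The two carbon-carbon bonds of the ring show a C3-C2 bond order of 1.45 and a C3-C4 bond order of 1.24. These values describe one still picture and nothing on either side of it.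

Which of several like atoms carries a label into the next step is our convention, no finding; otherwise an atom keeps its label throughout.

With that said, the aldehyde can be read as the reactant of the second step, `C/[CH:4]=[C:3](\C)[CH:2]=O`. C2, the aldehyde carbon, is singly bonded to C3 and carries H4a. H4b is the hydrogen on C4, at the other end of the double bond. In step 2 C2-H4b forms and C4-H4b and C3-C2 break. One bond forms and two break, and the molecule is divided into two. At this saddle point the reacting atoms are H4b, C4, C3 and C2, a ring of four atoms.

The product side holds two molecules, `CC#CC` and `C=O`, with labels `C[C:4]#[C:3]C` and `O=[CH2:2]`. In the hydrocarbon C4 and C3 are joined by a triple bond, and each carries one methyl group and nothing else. In the carbonyl compound C2 is doubly bonded to oxygen and carries the former H4a and the former H4b. C3 and C2 are no longer bonded in the products. How are the three changing bonds placed at the saddle point? The computed geometry has C2-H4b at 1.25 Å and C4-H4b at 1.69 Å and C3-C2 at 1.66 Å at the saddle point of step 2. In the bond orders the saddle point shows a C2-H4b bond order of 0.63, a C4-H4b bond order of 0.20 and a C3-C2 bond order of 0.69. C3-C4 is drawn double in the aldehyde and triple in the hydrocarbon. What is its bond order at the saddle point? There the structure has a C3-C4 bond order of 2.03. From the first structure to the last, by the labels: C2-H4a and C2-H4b are there at the end and were not at the start; C4-H4a, C4-H4b and C3-C2 were there at the start and are not at the end.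

How high does this road stand, taken as a whole, above its starting molecule? A barrier counts from the side before its step, each molecule optimised on its own, and stands, like every energy here, at B3LYP-D3/TZVP in the gas phase; all are electronic energies, without zero-point or thermal corrections. Bond orders and charges are ours, at B3LYP-D3(BJ)/def2-SVP on the RGD1 data set's geometries; the energies, at B3LYP-D3/TZVP, are the set's own; it tied each saddle point to its reaction by a trained classifier and reports no path followed from any of them at a DFT level. The data set lists step 1 in the opposite direction: there the side told here as the reactant is listed as the product, and the barrier told here is counted from the data set's own energies of the saddle point and of that side. No number here says that a molecule would take this road. Each step stands in the data set as an entry of its own, and we have laid them end to end: one entry's product is the next entry's reactant, and its energies in the two entries agree within 0.05 kcal/mol. Step by step, in kcal/mol from the starting molecule, a minus sign for below: barrier 64.0, saddle point 64.0, product -6.5; barrier 90.5, saddle point 84.0, products 38.2. For the aldehyde two directions can be set side by side: the way on from the product of step 1, 90.5 kcal/mol to get over step 2's saddle point, is higher than the way back, 70.5 kcal/mol to get over step 1's. On the second saddle point: the saddle point of step 2 lies 84.0 kcal/mol above the starting molecule: the product of step 1 lies 6.5 kcal/mol below the starting molecule, and step 2's barrier of 90.5 kcal/mol comes on top of that. On the two barriers: step 2 has the largest barrier, 90.5 kcal/mol, which is also the largest rise to any later saddle point: judged by electronic energy, it is the slowest step of this chain. On the top of the profile: the saddle point of step 2, 84.0 kcal/mol above the starting molecule, is the highest point of this chain. As to the two product molecules, this chain ends 38.2 kcal/mol above the starting molecule.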